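A: In `CC(C)(C)[C:4]1=[CH:7][CH2:9][C:5](=O)[O:8][CH2:3]1>>CC(C)(C)[C:4]([CH:7]=[CH2:9])=[CH2:3].O=[C:5]=[O:8]`, the bonds to break are C9-C5 and C3-O8. No bond forms between atoms that start out unbonded.

B: What else changes, with nothing new joined?

A: C9-C7 rises to a double bond, C4-C3 rises to a double bond, and O8-C5 rises to a double bond. C7-C4 drops to a single bond.

B: Walk me round the ring of `CC(C)(C)C1=CCC(=O)OC1`.

A: It has six atoms as drawn: C4, C7, C9, C5, O8, C3, and back to C4. C4 bears the tert-butyl group and holds the double bond to C7. C7 bears one hydrogen, while C9 and C3 bear two each. C5 is the carbonyl carbon of the ester group, and O8 is its ring oxygen.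

B: Where do the two broken bonds lie in that ring?

A: C5 and O8 are neighbours, and each loses one ring bond: C5 its bond to C9, O8 its bond to C3. So C5, O8 and the carbonyl oxygen leave as `O=C=O`.

B: And the four carbons that remain?

A: They make up the diene `[CH2:9]=[CH:7][C:4](=[CH2:3])C(C)(C)C`. Its chain runs C9, C7, C4, C3, with a double bond at each end and the single bond C7-C4 in the middle. The tert-butyl group stays on C4.

B: Does any hydrogen move?

A: None does: C9 and C3 keep two each, and C7 keeps one. The path runs from the ring to both products through one saddle point.

B: What does it cost to reach that saddle point?

A: Energies are electronic, at B3LYP-D3(BJ)/def2-SVP; the barrier is counted from the minimum at the reactant end of the path; each number in a solvent rests on single points at the gas-phase geometries and is set against the gas phase; 0.5 kcal/mol or less counts as about the same. For the step that breaks C9-C5 and C3-O8, the calculation finds a barrier of 41.1 kcal/mol in the gas phase.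

B: The tert-butyl group on C4 has no bond among those that change.

A: Acetonitrile lowers the barrier by 2.2 kcal/mol in the conductor-like model and lowers it by 1.5 kcal/mol in SMD.

B: Toluene lowers the barrier by 1.1 kcal/mol in the conductor-like model and lowers it by 0.4 kcal/mol in SMD: the second counts as about the same as in the gas phase.

A: C3 and C9 are the two methylene ends of the diene.

B: Acetonitrile leaves the barrier 1.1 kcal/mol below where toluene leaves it, both in the conductor-like model.

A: The charges are IAO charges. The labelled atoms are C3, C4, C5, C7, O8 and C9, the ring atoms as drawn: C9-C5 and C3-O8 break, C9-C7, C4-C3 and O8-C5 rise to double bonds, and C7-C4 drops to a single bond.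

B: The labelled atoms bear about as much charge, whatever its sign, at the transition state as at the reactant end of the path. Take 100 steps computed alike whose labelled atoms bear about as much charge, signs aside, at the transition state: acetonitrile in the conductor-like model lowers the barrier in 51 of them, leaves it about the same in 33 and raises it in 16; this step is among the 51 with the lower barrier; in SMD acetonitrile lowers this step's barrier.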